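`CC(=O)OCC[CH2:8][C:2](=O)[CH:6]=[N+:4]=[N-:3]`

Which bonds change in this step, and between which labelled atoms?

The ketone carbon C2 stands between the methylene carbon C8 and the diazo carbon C6 in the reaction as drawn: `CC(=O)OCC[CH2:8][C:2](=O)[CH:6]=[N+:4]=[N-:3]>>CC(=O)OCC[CH2:8][CH:6]=[C:2]=O.[N:4]#[N:3]`. As drawn, from left to right, this step is a Wolff rearrangement.

The reactant is an open-chain diazoketone. Its C2 carries the carbonyl oxygen, and C6 carries one hydrogen and the terminal pair N4 and N3, with the formal positive charge on N4 and the formal negative charge on N3. From C8 the chain runs through two further methylene carbons to the alkyl oxygen of an acetate ester. The product side holds two separate molecules. One is a ketene, in which C2 has a double bond to its oxygen and a double bond to C6, and C6 carries its hydrogen and C8. The other is dinitrogen, with N4 and N3 joined by a triple bond. The new bond is C8-C6. The bonds gone are C8-C2 and C6-N4. C2-C6 rises to a double bond. In the reactant C2 has three neighbours, C8, C6 and its oxygen; in the ketene it has two, C6 and the oxygen. Neither product carries a formal charge.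

Electronic energies in the gas phase are used throughout; the two levels differ in how the energy is computed, not in the structures: the geometries are those of B3LYP-D3(BJ)/def2-SVP; a reaction energy is the difference between the separate, relaxed molecules of the two sides. From B3LYP-D3(BJ)/def2-SVP to B3LYP-D3(BJ)/def2-TZVP this step's reaction energy goes from -21.0 kcal/mol to -26.6 kcal/mol: the reaction energy shifts by -5.6 kcal/mol. Within the class, over 110 counted steps, the same change of level shifts the reaction energy by -5.9 kcal/mol in the median, by -6.4 kcal/mol to -5.3 kcal/mol in eight of ten; this step, one of those counted, lies inside that span. For a further step of this class, take 5.9 kcal/mol off its reaction energy at B3LYP-D3(BJ)/def2-SVP to estimate the one at B3LYP-D3(BJ)/def2-TZVP, with a margin of 0.6 kcal/mol, as far as that span reaches from the median; it is the shift's spread that the margin measures: how near either level comes to the true value is another matter. Worked on this step, -21.0 kcal/mol less 5.9 kcal/mol makes -26.9 kcal/mol; the value computed at B3LYP-D3(BJ)/def2-TZVP is -26.6 kcal/mol; the difference, 0.3 kcal/mol, is inside the margin.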